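Start with what sits on the reacting atoms in `Brc1ccc(-[c:8]2[n:9][n:2][cH:6][n:11][n:4]2)cc1.C[C:5]#[CH:3]>>C[C:5]1=[CH:3][C@@H:6]2[N:2]=[N:9][C@@:8]1(c1ccc(Br)cc1)[N:4]=[N:11]2`. The six-membered ring on the left holds four nitrogens and two carbons. C8 carries the bromophenyl group, and C6 carries a hydrogen. On the alkyne, C5 carries the methyl group and C3 carries a hydrogen. Pair them as drawn: C8-C5 forms between the two carbons that bear groups, and C6-C3 forms between the two that bear hydrogen. In the product, C8 and C6 are bridged three ways. N9-N2 and N4-N11 each rise to a double bond, while C8-N4, C8-N9, N11-C6 and N2-C6 each drop to a single bond. The third bridge is the two-carbon unit, drawn with a double bond between C5 and C3. The step drawn here, read from left to right, is a Diels-Alder reaction of an azine with an alkyne.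

Two practical questions come to mind. How high is the barrier to joining these two molecules, and how far does that number depend on the level chosen? The saddle point and the minima on both sides were optimised at B3LYP-D3(BJ)/def2-SVP, and PBE0-D3(BJ)/def2-TZVP and ωB97M-V/def2-TZVP are single points on those geometries. The level is B3LYP-D3(BJ)/def2-SVP in the gas phase, the energies are given in electronic energy and a barrier is counted from the separated molecules, unless something else is named.

Taking the levels in turn, going from B3LYP-D3(BJ)/def2-SVP to PBE0-D3(BJ)/def2-TZVP//B3LYP-D3(BJ)/def2-SVP, in electronic energy in the gas phase, moves the barrier, counted from the separated molecules, by 1.0 kcal/mol: the two values count as about the same. Next in line, going from B3LYP-D3(BJ)/def2-SVP to ωB97M-V/def2-TZVP//B3LYP-D3(BJ)/def2-SVP, in electronic energy in the gas phase, raises the barrier, counted from the separated molecules, by 4.5 kcal/mol.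

As for the barrier itself, with the saddle point and the minima on both sides kept as optimised at B3LYP-D3(BJ)/def2-SVP, the barrier in electronic energy above the separated molecules in the gas phase comes to 13.1 kcal/mol at B3LYP-D3(BJ)/def2-SVP, 12.1 kcal/mol at PBE0-D3(BJ)/def2-TZVP and 17.6 kcal/mol at ωB97M-V/def2-TZVP.

A chemist also asks how far apart in energy the two sides of the equation lie. The calculation gives a reaction energy that comes to -35.2 kcal/mol between the separate, relaxed molecules of the two sides, in electronic energy at B3LYP-D3(BJ)/def2-SVP in the gas phase. The first of the single points gives a reaction energy that comes to -41.4 kcal/mol between the separate, relaxed molecules of the two sides, in electronic energy at PBE0-D3(BJ)/def2-TZVP//B3LYP-D3(BJ)/def2-SVP in the gas phase. The second gives a reaction energy that comes to -36.7 kcal/mol between the separate, relaxed molecules of the two sides, in electronic energy at ωB97M-V/def2-TZVP//B3LYP-D3(BJ)/def2-SVP in the gas phase.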